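The forecaster pictured one shift through a cyclic array of six atoms on seeing `C[C:9](=[CH2:3])[O:6][CH2:1][C:8]#[C:4]c1cccc(Cl)c1>>C[C:9]([CH2:3][C:4](c1cccc(Cl)c1)=[C:8]=[CH2:1])=[O:6]`. As drawn, from left to right, this step is a propargyl Claisen-type [3,3]-sigmatropic rearrangement to an allene. The six atoms can be read off the drawing. C3 is the methylene end of a double bond to C9, and C9 also bears a methyl group and O6. O6 leads to the methylene carbon C1, and C1 is joined to C8. C8 is bound by a triple bond to C4, which bears the aryl ring with its chlorine in the meta position. From left to right, C3-C4 forms and O6-C1 breaks. In the same step C9-O6 rises to a double bond, C3-C9 drops to a single bond, C1-C8 rises to a double bond, and C8-C4 goes from a triple to a double bond. In the product, C3 stands between the carbonyl carbon C9 and C4, and C4 carries the aryl ring and the allene that ends at the methylene carbon C1.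

From these structures the forecaster reasoned toward a barrier by adjusting a typical aliphatic value for the groups present. The forecaster assumed that the methyl group on C9 would make the enol ether somewhat more electron rich and would lower the barrier slightly. The aryl group on C4 was thought to spread developing character at that carbon into the ring and to trim the barrier a little. The meta chlorine should have only a mild inductive effect. The forecaster argued that the alkyne carbon C4 would be a slightly reluctant acceptor compared with an alkene carbon. That reluctance should push the barrier back up. The barrier was expected to stay close to the typical value once these small corrections were made.

The forecaster expected a clearly exergonic step because a strong carbonyl would replace an enol ether. Such a driving force should pull the transition state toward the reactant side. The forecaster judged that the transition state would still be balanced and expected it to be central. It also guessed a distance for each of the two bonds in that structure: one for the forming C3-C4 and one for the breaking O6-C1.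

How high is the climb, then? Unless something else is named, an energy here is a free energy (harmonic, 1 atm) at ωB97M-V/def2-TZVP on geometries from B3LYP-D3(BJ)/def2-SVP in the gas phase and a barrier is counted from the reactant at its lowest located minimum. For this rearrangement the calculation gives a 32.0 kcal/mol barrier at ωB97M-V/def2-TZVP//B3LYP-D3(BJ)/def2-SVP in the gas phase, in free energy (harmonic, 1 atm), above the reactant at its lowest located minimum. The blind forecast of 30.0 kcal/mol for the barrier in free energy (harmonic, 1 atm) above the reactant at its lowest located minimum at ωB97M-V/def2-TZVP//B3LYP-D3(BJ)/def2-SVP in the gas phase lies 2.0 kcal/mol under the calculated value and counts as a hit. The product comes with a reaction energy of -23.6 kcal/mol at ωB97M-V/def2-TZVP//B3LYP-D3(BJ)/def2-SVP in the gas phase, in free energy (harmonic, 1 atm), between the reactant and the product, each at its lowest located minimum. From end to end, the path runs in one stage.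

What do the two drawn bonds look like at the top of that climb? The path ends with C3-C4 measuring 1.52 Å at the product end of the path, and the optimised structure has C3-C4 measuring 2.20 Å at the transition state. The forecast of 2.22 Å for C3-C4 is 0.02 Å longer than the calculated value and counts as a hit. The path opens with O6-C1 measuring 1.42 Å at the reactant end of the path, and the same optimised structure has O6-C1 measuring 1.81 Å at the transition state. The forecast of 1.93 Å for O6-C1 is 0.12 Å longer than the calculated value and counts as a hit.

The electrons can be followed around the ring of reacting atoms. Charges are IAO charges and bond orders are Wiberg bond orders in the IAO basis, at B3LYP-D3(BJ)/def2-SVP. The two bonds drawn as forming and breaking show a bond order of 0.34 for C3-C4 at the transition state and a bond order of 0.51 for O6-C1. The carbonyl in the making shows a bond order of 1.33 for C9-O6, and the allene bond to the methylene end shows a bond order of 1.38 for C1-C8. The drawn double bond shows a bond order of 1.47 for C3-C9, and the drawn triple bond shows a bond order of 2.32 for C8-C4.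

Charges come next, atom by atom. O6 carries -0.34 e on O6 at the reactant end of the path and -0.41 e on O6 at the transition state. C1 carries -0.05 e on C1 at the reactant end of the path and -0.12 e on C1 at the transition state. At the other pair of atoms, C3 carries -0.36 e on C3 at the reactant end of the path and -0.32 e on C3 at the transition state, and C4 carries -0.04 e on C4 at the reactant end of the path and -0.01 e on C4 at the transition state.

How far along the path does this structure stand? C3-C4 has made 34% of its change in bond order, and O6-C1 has made 47% of its change in bond order. The two forming and breaking bonds have made 40% of their change in bond order on average. The blind forecast that the transition state would be central holds: the transition state is central.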